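Two reactions are drawn, the cyclopropyl member `C/[CH:1]=[CH:7]/[CH2:5][B-:8](F)(F)[N+:3](C1CC1)=[CH2:2]>>C[C@H:1]([CH2:2][N:3](C1CC1)[B:8](F)F)[CH:7]=[CH2:5]` and the isopropyl member `CC(C)[N+:3](=[CH2:2])[B-:8](F)(F)[CH2:5]/[CH:7]=[CH:1]/C>>CC(C)[N:3]([CH2:2][C@H:1](C)[CH:7]=[CH2:5])[B:8](F)F`. One class holds both reactions shown: taken from left to right as drawn, either one is a transfer of the allyl group from boron to the imine carbon within the adduct of an allylborane with an imine, over a ring of six, giving an aminoborane.

In both reactions the left-hand side is one molecule, in which the boron atom B8 carries two fluorines and is bonded to N3 and to C5. C5 opens a chain of four carbons, with a double bond between C7 and C1 and a methyl group on C1. N3 is joined by a double bond to the methylene carbon C2, and the drawing places a formal positive charge on N3 and a formal negative charge on B8. The right-hand side is an aminoborane, also one molecule, with no formal charges. The new bond is C1-C2, and C5-B8 is lost. C1 now bears the methyl group and a vinyl group made up of C7 and C5. C1-C7 drops to a single bond, C7-C5 rises to a double bond, and N3-C2 drops to a single bond. The changed group is the one on N3: a ring of three carbons in the cyclopropyl member, and a carbon with two methyl groups in the isopropyl member. On both sides it stands on N3 itself, one of the two atoms of N3-C2.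

For both members the reaction energy is taken between the reactant and the product, each at its lowest located minimum, right-hand side less left-hand side; the four numbers rest on the structures optimised in the gas phase; only the medium changes; the reaction energies stay electronic and at B3LYP-D3(BJ)/def2-SVP; reaction energies are ranked with their signs, the more negative being the lower, and not ranked at 1.0 kcal/mol or less apart. Taken in the gas phase, the reaction energy is -23.2 kcal/mol in the cyclopropyl member's case and -21.1 kcal/mol in the isopropyl member's; the two differ by 2.1 kcal/mol, with the cyclopropyl member the lower. In a conductor-like polarizable continuum model of toluene the reaction energy of the cyclopropyl member is -20.0 kcal/mol and that of the isopropyl member -18.0 kcal/mol, so that the cyclopropyl member lies 2.0 kcal/mol lower. The difference, the isopropyl member's reaction energy less the cyclopropyl member's, is itself a reaction energy: that of a formal exchange, the isopropyl member's reaction run forwards and the cyclopropyl member's run backwards. Putting the conductor-like model of toluene in place of the gas phase shifts the cyclopropyl member's reaction energy by +3.2 kcal/mol and the isopropyl member's by +3.1 kcal/mol; the difference between the two changes by 0.1 kcal/mol, from +2.1 kcal/mol to +2.0 kcal/mol. Within the class (182 counted pairs from 134 reactions), the median shift of a reaction energy is 3.0 kcal/mol in size, the median change of a difference 0.3 kcal/mol; eight in ten differences change by 0.6 kcal/mol or less; ranking is possible in the gas phase for 102 pairs: in the conductor-like model of toluene the ranking comes out the same in 95, opposite in none, too close to call in 7; this pair was itself counted for the class. On a further pair from this class, the difference in the conductor-like model of toluene can be put equal to the one in the gas phase, a rule that is off by 0.6 kcal/mol or less eight times out of ten; the ranking is kept in 95 of 102 ranked pairs; a difference changes by 0.3 kcal/mol in the median, a reaction energy on its own shifts by 3.0 kcal/mol: at least twice as much; agreement between the two settings is counted; the accuracy of the continuum model is a separate matter. For this pair the rule is off by 0.1 kcal/mol, a miss within the 0.6 kcal/mol that covers eight pairs in ten; the ranking is the same both times: the cyclopropyl member lies lower in the gas phase and in the conductor-like model of toluene.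

How often such an estimate holds was counted on some computed cases of the class; for further cases it may hold less often.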